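Start with the drawing, `N#C[C:3]1=[CH:9][CH:4]=[CH:6]C1.CC[CH:5]=[S:7]>>CC[C@@H:5]1[C@@:3]2(C#N)C[C@H:6]([CH:4]=[CH:9]2)[S:7]1`. The diene `N#C[C:3]1=[CH:9][CH:4]=[CH:6]C1` is a five-membered ring. Its two reacting ends are C3 and C6. C3 carries the cyano group, C6 carries a hydrogen, and both sit next to the ring methylene. The dienophile `CC[CH:5]=[S:7]` has one carbon-sulfur double bond, between C5 and S7. C5 bears the ethyl group and a hydrogen, and S7 bears no group at all.

Two bonds form on every path, and the dienophile can line up two ways round. One way, C3-C5 and C6-S7 form, and the sulfur ends up on C6, the end without the cyano group. The other way, C6-C5 and C3-S7 form, and the sulfur ends up on C3, the end with the cyano group. Each way round comes in an endo and an exo form, four paths in all. The endo sulfur at less-substituted end path leads to `CC[C@H:5]1[S:7][C@H:6]2[CH:4]=[CH:9][C@:3]1(C#N)C2`, and the exo sulfur at less-substituted end path leads to `CC[C@H:5]1[S:7][C@@H:6]2[CH:4]=[CH:9][C@@:3]1(C#N)C2`. The endo sulfur at more-substituted end path leads to `CC[C@H:5]1[S:7][C@@:3]2(C#N)[CH:9]=[CH:4][C@@H:6]1C2`, and the exo sulfur at more-substituted end path leads to `CC[C@H:5]1[S:7][C@:3]2(C#N)[CH:9]=[CH:4][C@H:6]1C2`. On all four, C5-S7, C3-C9 and C4-C6 each drop to a single bond, and C9-C4 rises to a double bond. At each transition state the reacting atoms form a ring of six atoms.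

Three questions stand open. Which way round has the lower barrier? How far apart are endo and exo? How evenly do the two new bonds come in?

How far along is each path at its transition state? Here by bond order is meant the Wiberg bond order in the IAO basis, by charge the IAO charge, at B3LYP-D3(BJ)/def2-SVP. The transition state is early in all four paths. For the heights, unless something else is named, barriers are counted from the separated molecules and given in electronic energy, in the gas phase, at ωB97M-V/def2-TZVP//B3LYP-D3(BJ)/def2-SVP.

Now the paths one at a time. On average the two forming bonds stand at 37% of their change in bond order at the transition state of the endo sulfur at less-substituted end path. This route has a barrier on the endo sulfur at less-substituted end path of 6.0 kcal/mol in electronic energy above the separated molecules at ωB97M-V/def2-TZVP//B3LYP-D3(BJ)/def2-SVP in the gas phase. With the sulfur on C3, on average the two forming bonds stand at 35% of their change in bond order at the transition state of the endo sulfur at more-substituted end path. The calculation comes to a barrier on the endo sulfur at more-substituted end path of 8.7 kcal/mol in electronic energy above the separated molecules at ωB97M-V/def2-TZVP//B3LYP-D3(BJ)/def2-SVP in the gas phase. With the sulfur on C6 again, on average the two forming bonds stand at 38% of their change in bond order at the transition state of the exo sulfur at less-substituted end path. That route shows a barrier on the exo sulfur at less-substituted end path of 7.7 kcal/mol in electronic energy above the separated molecules at ωB97M-V/def2-TZVP//B3LYP-D3(BJ)/def2-SVP in the gas phase. With the sulfur on C3 again, on average the two forming bonds stand at 35% of their change in bond order at the transition state of the exo sulfur at more-substituted end path. The computed route has a barrier on the exo sulfur at more-substituted end path of 9.7 kcal/mol in electronic energy above the separated molecules at ωB97M-V/def2-TZVP//B3LYP-D3(BJ)/def2-SVP in the gas phase.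

Now the pairs. With the sulfur on C6, from the endo sulfur at less-substituted end path to the exo sulfur at less-substituted end path the barrier in electronic energy above the separated molecules at ωB97M-V/def2-TZVP//B3LYP-D3(BJ)/def2-SVP in the gas phase goes up by 1.7 kcal/mol, from 6.0 kcal/mol to 7.7 kcal/mol. The endo sulfur at less-substituted end path is favoured over the exo sulfur at less-substituted end path, of the paths computed. With the sulfur on C3, the barrier in electronic energy above the separated molecules at ωB97M-V/def2-TZVP//B3LYP-D3(BJ)/def2-SVP in the gas phase on the exo sulfur at more-substituted end path, 9.7 kcal/mol, and that on the endo sulfur at more-substituted end path, 8.7 kcal/mol, are about the same. Between the two ways round, endo against endo, from the endo sulfur at less-substituted end path to the endo sulfur at more-substituted end path the barrier in electronic energy above the separated molecules at ωB97M-V/def2-TZVP//B3LYP-D3(BJ)/def2-SVP in the gas phase goes up by 2.7 kcal/mol, from 6.0 kcal/mol to 8.7 kcal/mol. The four paths cover a range of 3.7 kcal/mol between the lowest and the highest value of the barrier in electronic energy above the separated molecules at ωB97M-V/def2-TZVP//B3LYP-D3(BJ)/def2-SVP in the gas phase in the series.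

The new bonds come next. How evenly do they form on each path? In rising order of the synchronicity at the transition state: the exo sulfur at more-substituted end path, 0.85, and the endo sulfur at more-substituted end path, 0.86, about the same; the endo sulfur at less-substituted end path, 0.93, and the exo sulfur at less-substituted end path, 0.95, about the same. Taken bond by bond, C6-S7 and C3-C5 are about equally far along at the transition state of the exo sulfur at less-substituted end path.

Next come the products. In rising order of the reaction energy in electronic energy between the separate, relaxed molecules of the two sides at ωB97M-V/def2-TZVP//B3LYP-D3(BJ)/def2-SVP in the gas phase: the endo sulfur at less-substituted end path, -30.3 kcal/mol, and the exo sulfur at less-substituted end path, -29.7 kcal/mol, about the same; the endo sulfur at more-substituted end path, -28.0 kcal/mol, and the exo sulfur at more-substituted end path, -27.8 kcal/mol, about the same. Does the reaction energy go along with the barrier here? Among the four paths, in every pair that differs in both, the lower barrier in electronic energy above the separated molecules at ωB97M-V/def2-TZVP//B3LYP-D3(BJ)/def2-SVP in the gas phase goes with the lower reaction energy between the separate, relaxed molecules of the two sides; in one further pair the barrier differs though the reaction energy does not.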